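`[CH2:9]=[S+:8][O-:5].C[C:4](C)=[CH:3]C=O>>C[C:4]1(C)[CH2:9][S:8][O:5][C@@H:3]1C=O`

`[CH2:9]=[S+:8][O-:5].C[C:4](C)=[CH:3]C(F)(F)F>>C[C:4]1(C)[CH2:9][S:8][O:5][C@@H:3]1C(F)(F)F`

The two reactions drawn here belong to one class: read from left to right, each is a 1,3-dipolar cycloaddition of a sulfine (a thiocarbonyl oxide) to an alkene.

One group on C3 is the single change between the two structures: the formyl member carries a formyl group there, and the trifluoromethyl member carries a trifluoromethyl group. Everything else on the page is common to both. The sulfine `[CH2:9]=[S+:8][O-:5]` is the same in each: a methylene carbon, C9, doubly bonded to S8, with O5 on S8, a formal plus charge on S8 and a formal minus charge on O5. The alkene partners are `C[C:4](C)=[CH:3]C=O` and `C[C:4](C)=[CH:3]C(F)(F)F`. In each, C4 holds two methyl groups and is doubly bonded to C3, and C3 holds one hydrogen and the varied group.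

Two bonds form in the one step: C9-C4 forms and O5-C3 forms. C9-S8 drops to a single bond, and C4-C3 drops to a single bond. No bond breaks outright, and each partner keeps all its atoms. The varied group sits directly on C3, one of the two alkene carbons, and C3 is the atom that takes the new bond to O5. The group's own bonds stay as drawn. The products are `C[C:4]1(C)[CH2:9][S:8][O:5][C@@H:3]1C=O` and `C[C:4]1(C)[CH2:9][S:8][O:5][C@@H:3]1C(F)(F)F`: saturated rings of five atoms, running C9, S8, O5, C3, C4, with the formal charges gone.

The two barriers have one kind of zero: the separated molecules; the geometries come from B3LYP-D3(BJ)/def2-SVP for both kinds of energy, the harmonic frequencies from the same level; two barriers that lie 1.0 kcal/mol or less apart count as too close to call; all barriers here come from one level, B3LYP-D3(BJ)/def2-SVP, in the gas phase; a free energy here means 298.15 K and an ideal gas at 1 atm for every molecule; at the saddle point the two molecules move as one: of two molecules' translation and rotation only one molecule's is left, and the free energy counts that loss where the electronic energy does not.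

In electronic energy one finds a barrier of 9.6 kcal/mol for the formyl member and of 11.5 kcal/mol for the trifluoromethyl member: the formyl member has the lower one, by 1.9 kcal/mol.

The formyl member comes to a barrier of 24.8 kcal/mol in free energy, the trifluoromethyl member to one of 27.1 kcal/mol; the gap is 2.3 kcal/mol, and the lower barrier is the formyl member's.

Between electronic energy and free energy the two barriers move by +15.2 kcal/mol (the formyl member) and +15.6 kcal/mol (the trifluoromethyl member); the gap between the two, counted as the trifluoromethyl member's barrier less the formyl member's, changes from +1.9 kcal/mol to +2.3 kcal/mol, by 0.4 kcal/mol.

Over 436 counted pairs, made of 356 reactions of this class, the sizes of the moves have these medians: 14.8 kcal/mol for a barrier, 0.4 kcal/mol for a gap; for eight of ten gaps the move is 0.8 kcal/mol or less; the order that is called in electronic energy, in 297 pairs, stands in free energy in 245, is turned round in none and is too close to call in 52; this pair is among those counted.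

With a further pair of the class in view, the gap in free energy is usually found within 0.8 kcal/mol of the gap in electronic energy; against a gap's 0.4 kcal/mol, a barrier's own median move is 14.8 kcal/mol: twice as much or more; these numbers leave aside how near the harmonic treatment comes to the truth.

For this pair the gap's move is 0.4 kcal/mol: within the 0.8 kcal/mol of eight in ten; the order of the two holds, with the formyl member the lower in electronic energy as in free energy.

How often such an estimate holds was counted on some computed cases of the class; for further cases it may hold less often.

The def2-SVP basis is too small for the bonds of oxidised sulfur. Outside that comparison, on the same geometries, the more reliable ωB97M-V/def2-TZVP gives electronic barriers of 21.2 kcal/mol for the formyl member and 23.9 kcal/mol for the trifluoromethyl member.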